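The question is which bonds change in the step below and what barrier it has.

As drawn, `N#C[C:8]1=[C:7](c2ccc([N+](=O)[O-])cc2)[C@H:3]2O[C@@H:9]1[CH:2]=[CH:6]2` is a bicycle with two bridgehead carbons, C3 and C9, each bearing one hydrogen and each bonded to the bridging oxygen. A cyano group sits on C8 and a nitrophenyl group, its nitro group para to the point of attachment, sits on C7. C8 and C7 are joined by a double bond and make up one two-carbon bridge: C8 is bonded to C9, and C7 to C3. The second two-carbon bridge is C2 and C6, joined by a double bond and bearing one hydrogen each: C2 is bonded to C9, and C6 to C3. The carbons C3, C7, C8, C9, C2 and C6 make a six-membered ring, and the oxygen bridge divides it into two five-membered rings.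

The whole step reads `N#C[C:8]1=[C:7](c2ccc([N+](=O)[O-])cc2)[C@H:3]2O[C@@H:9]1[CH:2]=[CH:6]2>>N#C[C:8]#[C:7]c1ccc([N+](=O)[O-])cc1.o1[cH:3][cH:6][cH:2][cH:9]1`. The step drawn here, read from left to right, is a retro-Diels-Alder loss of an alkyne from a 7-oxanorbornadiene to a furan.

Two bonds break, C3-C7 and C9-C8. These are the two single bonds that tie the substituted bridge to the bridgeheads, and that bridge leaves as a separate molecule. C8-C7 rises to a triple bond, with the cyano group on C8 and the nitrophenyl group on C7 as the only substituents of that new linear unit. In the other fragment, C3-C6 and C2-C9 each rise to a double bond, and C6-C2 drops to a single bond. The oxygen keeps its two carbon-oxygen bonds and is now the heteroatom of a five-membered furan ring, and each of its four carbons bears one hydrogen.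

Electronic energies in the gas phase, barriers from the reactant at its lowest located minimum; both levels on geometries from B3LYP-D3(BJ)/def2-SVP. +6.6 kcal/mol: by so much this step's barrier moves from B3LYP-D3(BJ)/def2-SVP, 33.4 kcal/mol, to ωB97M-V/def2-TZVP, 40.0 kcal/mol. Its class, 153 steps computed alike, has a median of +5.4 kcal/mol for that change, with eight of ten from +3.9 kcal/mol to +7.1 kcal/mol: this step lies inside that span. In eight of ten or more of these steps the class's median, added to the barrier at B3LYP-D3(BJ)/def2-SVP, gave the barrier at ωB97M-V/def2-TZVP to within 1.7 kcal/mol: on a next step of the class computed alike allow for that much. Held against this step: the sum, 38.8 kcal/mol, lies 1.2 kcal/mol from the barrier at ωB97M-V/def2-TZVP, 40.0 kcal/mol: inside the allowance.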